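Look first at the two structures as drawn. In `C[N-:7][N+:5]#[C:4]C(F)(F)F` a methyl group sits on N7, which carries the negative charge; its neighbour N5 carries the positive charge, and C4 on the other side of N5 bears a trifluoromethyl group. In `[CH:3]#[C:6]C#N` the cyano group sits on C6, while C3 at the end of the chain carries a hydrogen. What has to happen? You join C4 to C3 and N7 to C6: the new bonds C4-C3 and N7-C6 form, the reacting atoms make a ring of five atoms, and you arrive at `Cn1nc(C(F)(F)F)cc1C#N`. The step drawn here, read from left to right, is a 1,3-dipolar cycloaddition of a nitrile imine to an alkyne.

How high would you put the barrier from the structures alone? The forecaster reasoned that the frontier orbitals of the dipole and the alkyne should be well matched. It thought that the cyano group and the trifluoromethyl group would both leave their partners poor in electrons, and that this should weaken the usual interaction a little. It expected N7 to stay nucleophilic and to pair with C6, while C4 should pair with C3. The forecaster judged that the barrier above the weakly bound complex should stand somewhat above those of dipoles with donor groups. And the reaction energy? The forecaster expected a release of energy from turning two pi bonds into two sigma bonds within a pyrazole ring. It assumed that the two groups on that ring and the lost delocalisation of the dipole would offset part of that release.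

So to the calculation. Barriers are counted from the complex of the two partners; unless something else is named they are given in electronic energy, in the gas phase, at ωB97M-V/def2-TZVP//B3LYP-D3(BJ)/def2-SVP. The step has a barrier in electronic energy above the complex of the two partners at ωB97M-V/def2-TZVP//B3LYP-D3(BJ)/def2-SVP in the gas phase that comes to 8.6 kcal/mol. As for the height of that climb, the blind forecast of 12.0 kcal/mol for the barrier in electronic energy above the complex of the two partners at ωB97M-V/def2-TZVP//B3LYP-D3(BJ)/def2-SVP in the gas phase came out 3.4 kcal/mol too high. The step also carries a -115.3 kcal/mol reaction energy in electronic energy between the minima at the two ends of the path at ωB97M-V/def2-TZVP//B3LYP-D3(BJ)/def2-SVP in the gas phase. The blind forecast of -78.0 kcal/mol for the reaction energy in electronic energy between the minima at the two ends of the path at ωB97M-V/def2-TZVP//B3LYP-D3(BJ)/def2-SVP in the gas phase came out 37.3 kcal/mol too high.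

What happens when you keep the geometries and change only the method? On the geometries optimised at B3LYP-D3(BJ)/def2-SVP, the saddle point's and those of the minima on both sides, the barrier in electronic energy above the complex of the two partners in the gas phase comes to 5.1 kcal/mol at B3LYP-D3(BJ)/def2-SVP, 7.0 kcal/mol at M06-2X/6-31G(d), 4.2 kcal/mol at PBE0-D3(BJ)/def2-SVP, 8.7 kcal/mol at ωB97X-D/6-311+G(d,p) and 8.6 kcal/mol at ωB97M-V/def2-TZVP. Now take three of these against the level of the geometry. In electronic energy in the gas phase, the change from B3LYP-D3(BJ)/def2-SVP to M06-2X/6-31G(d)//B3LYP-D3(BJ)/def2-SVP raises the barrier, counted from the complex of the two partners, by 1.9 kcal/mol. Next, in electronic energy in the gas phase, the change from B3LYP-D3(BJ)/def2-SVP to PBE0-D3(BJ)/def2-SVP//B3LYP-D3(BJ)/def2-SVP moves the barrier, counted from the complex of the two partners, by 0.9 kcal/mol, which counts as about the same. For the third comparison, in electronic energy in the gas phase, the change from B3LYP-D3(BJ)/def2-SVP to ωB97X-D/6-311+G(d,p)//B3LYP-D3(BJ)/def2-SVP raises the barrier, counted from the complex of the two partners, by 3.7 kcal/mol.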